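A: Here is the structure. `CS(=O)(=O)c1nnc(-c2n[n:7]([CH:4]3CC[CH2:8]3)[c:2](-[c:6]3[cH:5]cc(F)c[c:12]3[F:9])[cH:10]2)[nH]1`

B: Walk me in from the far end.

A: A methyl group sits on a sulfonyl group, and that sulfonyl group sits on a five-membered triazole ring with a hydrogen on one nitrogen. The triazole joins a five-membered pyrazole ring, whose N7 carries a four-membered ring through C4. Along the pyrazole from N7 comes C2, and C2 holds a difluorophenyl ring through C6. The moving part is C6-C2, the bond between the pyrazole and the phenyl ring. The step is the passage of two joined aromatic rings through one plane.

B: What flanks that bond?

A: Of the four atoms beside the axis, C5 bears a hydrogen, C12 bears a fluorine, C10 bears a hydrogen and N7 bears a branched alkyl carbon. In the flat form C12 lines up with C10, and C5 with N7.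

B: Where do the figures come from?

A: Both geometries and energies stem from OrbMol v2, a neural network potential.

B: The forecaster, shown only the drawing and the motion, reasoned that the rings began clearly twisted, with conjugation pulling toward flatness while C4 and its H4 crowded the ortho positions of the phenyl ring and F9 added further repulsion. It judged that the wide exterior angles of a five-membered ring relieved part of that crowding, and it settled on a twist that was clear but not extreme. It took the flat form in question as the easier of the two, with F9 beside the small hydrogen on C10 in a mild, perhaps faintly attractive contact. It saw the main clash where H5 faced the cyclobutyl side, and it reasoned that the cyclobutyl ring could turn or bend outward and the bonds could splay to keep the strain moderate. It added that regained conjugation offset part of the cost, helped by the electron-poor triazolyl sulfone pulling density through the pyrazole. It committed to a modest barrier, above that of an unhindered biaryl and far below the opposite flat form, where fluorine met the cyclobutyl group.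

A: Now the calculation. The potential stands in for ωB97M-V with def2-TZVPD.

B: What did it give for the barrier?

A: The zero is the starting form, with gas-phase electronic energy. The calculation shows a climb of 6.5 kcal/mol to the saddle point. One starting conformer lies behind the barrier.

B: And the forecast?

A: On the barrier the forecaster offered 4.2 kcal/mol, which is 2.3 kcal/mol too low. The same profile gives a barrier of 5.3 kcal/mol for the way back. The end lies 1.2 kcal/mol above the start.

B: How far does the ring turn?

A: At the transition state the twist of one ring against the other comes to 1°; it is about 60° in the form it leaves and about 55° in the form it reaches. On the twist at the start the forecaster gave 50°, which is about 10° too narrow. The torsion angle C12-C6-C2-N7 measures -179° at the saddle point.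

B: What happens at the contacts?

A: At the saddle point, where C12 meets C10, F9···H10 is down to 2.16 Å. Where C5 passes N7, H5···H4 closes to 1.95 Å at the saddle. The angle C6-C2-C10 runs from 129° in the form it leaves to 128° at the saddle and to 130° in the form it reaches.

B: Does anything else move?

A: The group joined through N7-C4 turns as well. The torsion angle C2-N7-C4-C8 measures 74° in the transition structure.

B: And the other passage?

A: The passage with C12 facing N7 was not computed.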